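`CC(C)C[C-:4]([CH:5]=[CH2:8])[N+:1](C)=[CH2:7]>>CC(C)C[C:4]1=[CH:5][CH2:8][CH2:7][N:1]1C`

`C[N+:1]([C-:4](c1ccccc1F)[CH:5]=[CH2:8])=[CH2:7]>>C[N:1]1[C:4](c2ccccc2F)=[CH:5][CH2:8][CH2:7]1`

Taken from left to right as drawn, the one reaction is a 1,5-electrocyclisation of a C-vinyl azomethine ylide and so is the other.

The two reactions differ in one group, the substituent on C4: an isobutyl group in the isobutyl member, a 2-fluorophenyl group in the 2-fluorophenyl member. The left-hand side of each is an open-chain ylide. N1 bears the formal positive charge and a double bond to the methylene carbon C7. C4, bonded to N1, bears the formal negative charge and a vinyl unit, in which C5 is joined by a double bond to the terminal carbon C8. The right-hand side of each is a neutral five-membered ring with one nitrogen. Around it run N1, C4, C5, C8 and C7. One new bond stands on the right-hand side, C7-C8, and it closes the ring. C4-C5 rises to a double bond. N1-C7 drops to a single bond, and so does C5-C8. The changed group stands on C4 on both sides, so it sits on an atom whose bonds change: C4 is one end of C4-C5. C7 and C8, the ends of the new bond, each lie two bonds from C4.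

One definition serves both members: right-hand side less left-hand side, taken between the reactant and the product, each at its lowest located minimum; which member has the lower, that is the more negative, reaction energy is said only for differences above 1.0 kcal/mol; the structures of reactants and products were optimised once, in the gas phase, and both media use them; the reaction energies compared are electronic ones, from the single level B3LYP-D3(BJ)/def2-SVP.

The isobutyl member's reaction energy in the gas phase amounts to -39.2 kcal/mol, the 2-fluorophenyl member's to -36.6 kcal/mol; the difference comes to 2.6 kcal/mol, and the lower value belongs to the isobutyl member.

The reaction energies in a conductor-like polarizable continuum model of acetonitrile are -37.2 kcal/mol (the isobutyl member) and -35.7 kcal/mol (the 2-fluorophenyl member); the difference comes to 1.5 kcal/mol, and the lower value belongs to the isobutyl member.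

On paper, the 2-fluorophenyl member's reaction forwards and the isobutyl member's backwards add up to an exchange, whose energy is the 2-fluorophenyl member's reaction energy less the isobutyl member's.

As the medium changes, the isobutyl member's reaction energy shifts by +2.0 kcal/mol, the 2-fluorophenyl member's by +0.9 kcal/mol: the difference goes from +2.6 kcal/mol to +1.5 kcal/mol, a change of 1.1 kcal/mol.

Within the class (122 counted pairs from 78 reactions), this change of medium shifts a reaction energy by 1.8 kcal/mol and the difference within a pair by 0.7 kcal/mol, median sizes; in eight pairs out of ten the difference changes by at most 1.5 kcal/mol; 107 pairs can be ranked in the gas phase, and in the conductor-like model of acetonitrile the ranking is unchanged in 93, reversed in 1 and lost, as too close, in 13; this pair was itself counted.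

Looking ahead to the next pair of this class, take the difference in the conductor-like model of acetonitrile to be its value in the gas phase: within 1.5 kcal/mol of that value eight times out of ten; in 93 of the 107 ranked pairs the lower member stays the same; one reaction energy alone shifts by 1.8 kcal/mol in the median, at least double the 0.7 kcal/mol of a difference; the 1.5 kcal/mol reflects how the differences scatter, not how accurate the continuum model is.

In this pair the difference changes by 1.1 kcal/mol, within the rule's 1.5 kcal/mol; the ranking is the same both times: the isobutyl member lies lower in the gas phase and in the conductor-like model of acetonitrile.

How often such an estimate holds was counted on some computed cases of the class; for further cases it may hold less often.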